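Here is today's step on the board, and for now you have only the structures: `C(NC1(C(N[C@H]2[C@@H](O[CH:8]=[C:6]2[O:5][CH2:4][CH:1]=[CH2:7])CC)=O)CCCCC1)(c1ccc(cc1)-c1nc(sc1)N1CCN(C)CC1)=O>>C1CN(C)CCN1c1nc(cs1)-c1ccc(cc1)C(NC1(C(N[C@H]2[C@@H](O[C@@H:8]([C:6]2=[O:5])[CH2:7][CH:1]=[CH2:4])CC)=O)CCCCC1)=O`. The forecaster thought at once of one concerted shift that would carry the allyl group from the enol oxygen O5 to the ring carbon C8.

Now read the drawing with me. The reactant's ring has five atoms. In the reactant, O5 joins C4 to C6, C6 and C8 share the ring double bond, and C1 and C7 form the terminal alkene. In the product, C7-C8 forms and C4-O5 breaks. O5-C6 becomes a double bond, C6-C8 drops to a single bond, C1-C4 becomes a double bond, and C7-C1 falls to a single bond. In kind, the step is the Claisen rearrangement of an allyl enol ether.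

What should the transition state look like? The forecaster expected it to be early to moderately advanced and loose. It reasoned that bond breaking should run ahead of bond making. It expected C4-O5 to stretch, while the forming C7-C8 should remain the longer distance.

And how high should the barrier be? The forecaster argued that the ring oxygen on C8 should stabilise the polarised transition state. It also reasoned that this oxygen should stabilise the enol ether of the reactant and add a cost at the attacking carbon. The forecaster judged that the remote amide and thiazole portion should mostly be a spectator. It concluded that the barrier should sit close to that of the parent system or slightly below it.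

Now you can open the calculation. Coordinates and energies were taken from a neural network potential named OrbMol v2. Counting starts at the path's first minimum, in gas-phase electronic energy.

Take the overall energy of the step, which comes out as a -22.9 kcal/mol reaction energy, between the path's two minima. What about the climb itself? Here the computation yields a barrier of 26.4 kcal/mol. The blind guess of 28.0 kcal/mol for the barrier came out 1.6 kcal/mol too high. The path was traced from a single starting conformer.

Next, look at the saddle point, and ask how far each bond has changed. GFN2-xTB yielded the Wiberg bond orders. The two bonds drawn as forming and breaking show a C7-C8 bond order of 0.28 in the transition state and a C4-O5 bond order of 0.43. Around the enol part you find a C6-C8 bond order of 1.39 and an O5-C6 bond order of 1.40. The allyl part has a C1-C4 bond order of 1.38 and a C7-C1 bond order of 1.55.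

What do the distances say? Begin with the breaking bond: the reactant shows C4-O5 measuring 1.43 Å at the path's start, and next comes a C4-O5 distance of 1.91 Å at the saddle point. The forecast of 2.02 Å for C4-O5 was 0.11 Å too long.

Now turn to the forming bond: the product shows a C7-C8 distance of 1.52 Å in the path's last minimum, and beside it stands a C7-C8 distance of 2.26 Å at the saddle point. The forecast of 2.33 Å for C7-C8 turned out 0.07 Å too long. The potential mimics ωB97M-V with def2-TZVPD. A shift fitted to DFT on steps of this kind lowered the energy of the saddle point by three tenths of a kcal/mol.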